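Start with the drawing, `CC[C:4](=[O:6])[C:1](C1CC1)([O-:9])[CH:3]1CC1>>CC[C@:4]([O-:6])([C:1](C1CC1)=[O:9])[CH:3]1CC1`, and ask only what sits where. On the left, C1 carries the negatively charged oxygen O9 and two cyclopropyl rings, one of them joined through its ring carbon C3. The neighbour of C1 is C4, a carbonyl carbon bearing O6 and an ethyl group. The step drawn here, read from left to right, is an alpha-ketol rearrangement of an alkoxide, a carbon group passing from the carbinol carbon to the carbonyl carbon.

Set the two sides against each other. C3-C4 forms and C1-C3 breaks, while O9-C1 rises to a double bond and C4-O6 drops to a single bond. The ethyl group stays on C4, and the other cyclopropyl ring stays on C1.

What has to be known next? Does the path pass through an intermediate, or do these changes belong to one continuous event? Along the path the bonds change in one stage. To follow the bonds, both lengths and bond orders are needed: by bond order is meant the Wiberg bond order in the IAO basis, by charge the IAO charge.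

Where does the saddle point stand between the two ends? The two ends supply the yardstick, with a C1-C3 distance of 1.55 Å at the reactant end of the path and a C3-C4 distance of 1.55 Å at the product end of the path. The optimised saddle point has lengths of 2.14 Å for C3-C4 and 2.10 Å for C1-C3 at the transition state.

Lengths alone leave the sequence open, so which bond has really travelled further? The saddle point carries a bond order of 0.37 for C1-C3 and a bond order of 0.31 for C3-C4. C1-C3 has made 62% of its change in bond order, while C3-C4 has made 33% of its change in bond order. As for the sequence, along the path C3-C4 lags behind C1-C3. And the two carbon-oxygen bonds? They stand at a bond order of 1.42 for O9-C1 at the transition state and a bond order of 1.48 for C4-O6. Where does that place the whole structure? The two forming and breaking bonds have made 48% of their change in bond order on average, and this is a central transition state.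

In what electronic state does the migrating carbon travel? Its charge runs from -0.14 e on C3 at the reactant end of the path to -0.23 e on C3 at the transition state.

How high is the climb, and how much does the answer rest on a single method? Unless something else is named, barriers are counted from the minimum at the reactant end of the path and given in electronic energy, in a conductor-like polarizable continuum model of water, at B3LYP-D3(BJ)/ma-def2-SVP (with p functions on hydrogen); the geometries were optimised in that medium too. Level after level on the same structures (the saddle point and the minima on both sides, from B3LYP-D3(BJ)/ma-def2-SVP (with p functions on hydrogen)), the barrier in electronic energy above the minimum at the reactant end of the path in a conductor-like polarizable continuum model of water reads 18.4 kcal/mol at B3LYP-D3(BJ)/ma-def2-SVP (with p functions on hydrogen), 19.9 kcal/mol at M06-2X/def2-TZVP, 18.0 kcal/mol at PBE0-D3(BJ)/def2-TZVP and 21.1 kcal/mol at ωB97M-V/def2-TZVP.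

What part does the continuum medium play in that height? Going from the gas phase to a conductor-like polarizable continuum model of water at B3LYP-D3(BJ)/ma-def2-SVP (with p functions on hydrogen), both on the geometries optimised in a conductor-like polarizable continuum model of water, in electronic energy, raises the barrier, counted from the reactant at its lowest located minimum, by 2.2 kcal/mol.

Where does the step end? The calculation arrives at a reaction energy that comes to -2.6 kcal/mol in electronic energy between the minima at the two ends of the path at B3LYP-D3(BJ)/ma-def2-SVP (with p functions on hydrogen) in a conductor-like polarizable continuum model of water.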